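`C[CH:5]=[C:6]=O.C1CCC(C[CH:4]=[O:7])C1`

Let us start at the board with what sits on the reacting atoms. The aldehyde `[O:7]=[CH:4]CC1CCCC1` is the same in all four members: C4 carries one hydrogen and a methylene group that leads on to a cyclopentane ring, and O7 is its carbonyl oxygen. The other partner is a ketene, with C6 in the middle, bonded to its own oxygen and to C5. C5 carries one hydrogen and the group that varies. We write the methyl member on the board as `C[CH:5]=[C:6]=O.C1CCC(C[CH:4]=[O:7])C1>>C[C@@H:5]1[C:6](=O)[O:7][C@H:4]1CC1CCCC1`. C5-C4 forms and C6-O7 forms, C5-C6 drops to a single bond and C4-O7 drops to a single bond. The product `C[C@@H]1C(=O)O[C@H]1CC1CCCC1` holds a four-membered ring with one oxygen in it.

The group that varies stands directly on a reacting atom. The methyl member `C[CH:5]=[C:6]=O` puts a carbon on C5. The fluoro member `O=C=CF`, the chloro member `O=C=CCl` and the bromo member `O=C=CBr` put a halogen there.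

Here is what a forecaster expected from the structures alone. The forecaster reasoned that O7 would attack C6 and that the barrier would depend on how electrophilic C6 was and on how well the group on C5 took up negative charge there. The forecaster argued that the halogens would pull electron density out of the ketene and make C6 a better acceptor, and that they would help carry the charge on C5. The forecaster reasoned that polarizable bromine would spread that charge most easily and give the lowest barrier. Chlorine should do the same slightly less well. The forecaster judged that fluorine would push lone-pair density back into the ketene and would hold charge on C5 poorly, so it should stand highest among the halogens. The methyl group was expected to work the opposite way: it would donate electron density into the ketene and should give the highest barrier of the four.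

Before any number, we agree on our terms. The level is ωB97M-V/def2-TZVP//B3LYP-D3(BJ)/def2-SVP in the gas phase and the energies are given in electronic energy, unless something else is named; a barrier is counted from the complex of the two partners. By bond order is meant the Wiberg bond order in the IAO basis, by charge the IAO charge, at B3LYP-D3(BJ)/def2-SVP.

How high are the four climbs? The blind forecast that the barriers would rise in the order the bromo member, the chloro member, the fluoro member and the methyl member does not hold: in rising order of the barrier in electronic energy above the complex of the two partners at ωB97M-V/def2-TZVP//B3LYP-D3(BJ)/def2-SVP in the gas phase: the fluoro member, 17.2 kcal/mol; the chloro member, 20.6 kcal/mol; the bromo member, 22.6 kcal/mol; the methyl member, 25.8 kcal/mol. The series spans a range of 8.6 kcal/mol between the lowest and the highest value of the barrier in electronic energy above the complex of the two partners at ωB97M-V/def2-TZVP//B3LYP-D3(BJ)/def2-SVP in the gas phase in the series. Alongside it stands a range of 8.1 kcal/mol between the lowest and the highest value of the barrier in electronic energy above the complex of the two partners at B3LYP-D3(BJ)/def2-SVP in the gas phase in the series.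

Now the reaction energies. In rising order of the reaction energy in electronic energy between the minima at the two ends of the path at ωB97M-V/def2-TZVP//B3LYP-D3(BJ)/def2-SVP in the gas phase: the fluoro member, -39.3 kcal/mol; the chloro member, -34.2 kcal/mol; the methyl member, -31.6 kcal/mol, and the bromo member, -31.2 kcal/mol, about the same. Does the reaction energy go along with the barrier here?

Among the four members, in every pair that differs in both, the lower barrier in electronic energy above the complex of the two partners at ωB97M-V/def2-TZVP//B3LYP-D3(BJ)/def2-SVP in the gas phase goes with the lower reaction energy between the minima at the two ends of the path; in one further pair the barrier differs though the reaction energy does not.

Let us look at the saddle point itself. We write down the C5-C4 distance next. In rising order of the length of C5-C4 at the transition state: the bromo member, 2.39 Å; the methyl member, 2.43 Å, and the chloro member, 2.44 Å, about the same; the fluoro member, 2.49 Å. And the C5-C4 distance at the transition state, beside the barrier?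

Among the four members, in four of the five pairs that differ in both, the lower barrier in electronic energy above the complex of the two partners at ωB97M-V/def2-TZVP//B3LYP-D3(BJ)/def2-SVP in the gas phase goes with the longer C5-C4 distance at the transition state, in the other one with the shorter; in one further pair the barrier differs though that distance does not.

We stay at the saddle points and take up the other new bond. The optimised structures have C6-O7 at 1.68 Å at the transition state of the methyl member and C6-O7 at 1.75 Å at the transition state of the fluoro member. The remaining two members have C6-O7 at 1.67 Å at the transition state of the chloro member and C6-O7 at 1.71 Å at the transition state of the bromo member.

Where each saddle point lies along the path comes next. The transition state of the methyl member is central. Among the halogens, the transition state of the fluoro member is early, the transition state of the chloro member is early, and the transition state of the bromo member is early.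

Two sets of charges remain for us to write up, those of the ketene carbons. In rising order of the charge on C6 at the transition state: the fluoro member, 0.41 e; the chloro member, 0.44 e, and the methyl member, 0.44 e, and the bromo member, 0.45 e, about the same. Then the atom that bears the group: in rising order of the charge on C5 at the transition state: the bromo member, -0.40 e; the chloro member, -0.35 e; the methyl member, -0.30 e; the fluoro member, -0.05 e. And the charge on C5, beside the barrier?

Among the four members, in four of the six pairs that differ in both, the lower barrier in electronic energy above the complex of the two partners at ωB97M-V/def2-TZVP//B3LYP-D3(BJ)/def2-SVP in the gas phase goes with the less negative charge on C5 at the transition state, in the other two with the more negative: the two do not go one way together.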